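`CC(C)Cc1cn[c:9]([O:4]/[CH:7]=[N:2]/C)nc1`

Start with the drawing. C9 is a pyrimidine ring carbon, flanked by the two ring nitrogens, and it carries O4. O4 is bonded to C7, a CH carbon, and C7 is double-bonded to N2, which bears a methyl group. The isobutyl member as drawn: `CC(C)Cc1cn[c:9]([O:4]/[CH:7]=[N:2]/C)nc1>>CC(C)Cc1cn[c:9]([N:2](C)[CH:7]=[O:4])nc1`. The 2-fluorophenyl member has the same chain on the same ring: `C/[N:2]=[CH:7]/[O:4][c:9]1ncc(-c2ccccc2F)cn1>>C[N:2]([CH:7]=[O:4])[c:9]1ncc(-c2ccccc2F)cn1`. C9-N2 forms and C9-O4 breaks in the same step, while O4-C7 rises to a double bond and C7-N2 drops to a single bond. So C9 trades O4 for N2, and C7 ends as a formyl carbon on N2 with O4 as its carbonyl oxygen.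

The one change is the group on the ring carbon para to C9. The isobutyl group is joined there through a methylene. The 2-fluorophenyl group is joined through a ring carbon and has its fluorine in the ortho position. Neither group sits on a reacting atom or next to one: the change is further off, across the ring.

What can a group this remote do to the barrier? The forecaster pictured N2 attacking C9 with negative charge spreading into the ring at the transition state. Anything that stabilised that charge should lower the barrier, and anything that pushed density into the ring should raise it. An isobutyl group was thought to release density weakly, with no way to take up charge. The forecaster reasoned that the 2-fluorophenyl group would pass charge onto its second ring, and that the fluorine would make that ring a somewhat better acceptor. The forecaster expected the ortho fluorine to twist the rings out of coplanarity and weaken that relief. It expected the 2-fluorophenyl member to have the lower barrier, by a gap of the size a remote ring substituent should produce.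

Unless the sentence names something else, read every energy as electronic energy at ωB97M-V/def2-TZVP on geometries from B3LYP-D3(BJ)/def2-SVP in the gas phase and every barrier as measured from the reactant at its lowest located minimum. The blind forecast that the 2-fluorophenyl member would have the lower barrier holds: the barrier in electronic energy above the reactant at its lowest located minimum at ωB97M-V/def2-TZVP//B3LYP-D3(BJ)/def2-SVP in the gas phase for the 2-fluorophenyl member, 34.7 kcal/mol, is lower than that for the isobutyl member, 36.8 kcal/mol. As to size, the blind forecast of 1.5 kcal/mol for the gap by which the 2-fluorophenyl member would lie below the other, both barriers taken in electronic energy above the reactant at its lowest located minimum at ωB97M-V/def2-TZVP//B3LYP-D3(BJ)/def2-SVP in the gas phase, came out 0.6 kcal/mol too small, which counts as a hit. From one member to the other, the barrier in electronic energy above the reactant at its lowest located minimum at ωB97M-V/def2-TZVP//B3LYP-D3(BJ)/def2-SVP in the gas phase of the 2-fluorophenyl member lies 2.1 kcal/mol below that of the isobutyl member.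

Next, the two transition states. The group sits across the ring from C9. The two bonds to ask about both end at C9: C9-N2, the new one, and C9-O4, the one being lost. Bond orders are Wiberg bond orders in the IAO basis, at B3LYP-D3(BJ)/def2-SVP. Looking at these two bonds in each saddle point, the two members are about the same in the C9-N2 distance, the C9-O4 distance, the share of its change in bond order that C9-N2 has made and the share of its change in bond order that C9-O4 has made, all at the transition state. On the position along the path, the transition state is central in both members.

Now the product end of the step: the reaction energy in electronic energy between the reactant and the product, each at its lowest located minimum at ωB97M-V/def2-TZVP//B3LYP-D3(BJ)/def2-SVP in the gas phase for the isobutyl member, -23.6 kcal/mol, and that for the 2-fluorophenyl member, -24.2 kcal/mol, are about the same.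

One more look at the barriers, this time from the geometry calculation: the barrier in electronic energy above the reactant at its lowest located minimum at B3LYP-D3(BJ)/def2-SVP in the gas phase for the isobutyl member, 35.3 kcal/mol, is higher than that for the 2-fluorophenyl member, 33.6 kcal/mol.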